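Let us begin with what is drawn on the board. Here is the nitrogen chain, `COC(=O)[N-:1]/[N+:2](C)=[N:6]/C`. It has three nitrogens in a row. N1 at one end carries the carbamate group and the formal negative charge. N2 in the middle carries a methyl group and the formal positive charge. N6 at the other end carries a methyl group and is drawn double to N2. Here is the alkyne, `C[C:8]#[C:3]CC#N`. C8 carries a methyl group and C3 carries a cyanomethyl group, with the cyano group one methylene away from the triple bond. Those are the groups next to the reacting atoms.

Two ends on the chain and two ends on the alkyne give us two ways to join them, and we write both out. Path 1 is `COC(=O)[N-:1]/[N+:2](C)=[N:6]/C.C[C:8]#[C:3]CC#N>>COC(=O)[N:1]1[N:2](C)[N:6](C)[C:8](C)=[C:3]1CC#N`. Here N6-C8 forms and N1-C3 forms. Path 2 is `COC(=O)[N-:1]/[N+:2](C)=[N:6]/C.C[C:8]#[C:3]CC#N>>COC(=O)[N:1]1[N:2](C)[N:6](C)[C:3](CC#N)=[C:8]1C`. Here N6-C3 forms and N1-C8 forms. Each product has a ring of five atoms: three nitrogens and two carbons. In both drawings N6-N2 drops to a single bond, and the triple bond of the alkyne is drawn double in the product. The two products differ in one thing only: the carbon with the cyanomethyl group is bonded to N1 on path 1 and to N6 on path 2.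

What would one guess from these drawings alone? The forecaster reasoned that N1 would be the nucleophilic end of the chain and N6 the electrophilic end. The forecaster thought that the cyanomethyl group would polarize the triple bond through the methylene. It reasoned that C8 would then be the site for attack by N1. It reasoned that C3 would tolerate negative character best and would suit N6. The forecaster argued that path 1 would bring the carbamate group up against the cyanomethyl group. The forecaster judged that both effects would point the same way. The forecaster expected that path 2 would have the lower barrier.

Energies are given in electronic energy at ωB97M-V/def2-TZVP//B3LYP-D3(BJ)/def2-SVP in the gas phase, unless something else is named, and a barrier is counted from the separated molecules. The blind forecast that path 2 would have the lower barrier does not hold: the barrier in electronic energy above the separated molecules at ωB97M-V/def2-TZVP//B3LYP-D3(BJ)/def2-SVP in the gas phase on path 1, 14.1 kcal/mol, and that on path 2, 13.8 kcal/mol, are about the same. Put as one gap, the barrier in electronic energy above the separated molecules at ωB97M-V/def2-TZVP//B3LYP-D3(BJ)/def2-SVP in the gas phase of path 2 and that of path 1 lie 0.3 kcal/mol apart, which counts as about the same. Path 2 and path 1 lie too close to name a winner.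

We now go to each saddle point and ask what it looks like. Bond orders are Wiberg bond orders in the IAO basis and charges are IAO charges, at B3LYP-D3(BJ)/def2-SVP. Where along the reaction do the two saddle points stand? The transition state is early in both paths. Next we take the two forming bonds of each path in turn. At the transition state of path 1, N1-C3 and N6-C8 are about equally far along. N6-C3 and N1-C8 are about equally far along at the transition state of path 2. Setting the paths side by side, the two paths are about the same in the mean share of their change in bond order that the two forming bonds have made, the charge on N6, the charge on N1 and the synchronicity, all at the transition state.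

What differs on the board is which alkyne carbon each nitrogen reaches. On path 1 N6 bonds to C8 and N1 to C3, and on path 2 the two carbons swap partners. Path 1 shows a charge of -0.04 e on C8 at the transition state of path 1 and a charge of -0.01 e on C3. Path 2 shows a charge of -0.08 e on C3 at the transition state of path 2 and a charge of 0.03 e on C8.

Now the two products. The reaction energy in electronic energy between the separate, relaxed molecules of the two sides at ωB97M-V/def2-TZVP//B3LYP-D3(BJ)/def2-SVP in the gas phase on path 2, -65.1 kcal/mol, is higher than that on path 1, -66.2 kcal/mol. For the geometry calculation itself, the barrier in electronic energy above the separated molecules at B3LYP-D3(BJ)/def2-SVP in the gas phase on path 1, 6.8 kcal/mol, and that on path 2, 6.5 kcal/mol, are about the same.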